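`C/[N:2]=[N+:8](\C)[N-:1]C(=O)C(F)(F)F.c1csc([C:4]#[CH:3])c1`

Student: What happens at the transition state of this cycloaddition when the group on C4 of the alkyne is changed from 2-thienyl to methoxymethyl?

Tutor: Start with the structures as drawn, before any energy. The nitrogen chain `C/[N:2]=[N+:8](\C)[N-:1]C(=O)C(F)(F)F` is the same in both reactions. Its end atom N1 carries the trifluoroacetyl group, while N2 at the other end and the central N8 each carry a methyl group. The alkyne is `[CH:3]#[C:4]c1cccs1` in one reaction and `[CH:3]#[C:4]COC` in the other. In both, C3 is the end carbon with its hydrogen, and C4 carries the varied group. Two new bonds form, N2-C3 and N1-C4, and a ring of five atoms closes. The changed group sits directly on C4, an atom that gains a bond, and N1 is the partner in that bond.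

The forecaster reasoned that the 2-thienyl ring would conjugate with the triple bond. It expected this to lower the empty orbital of the alkyne and to spread charge building on the alkyne carbons. It reasoned that the methoxymethyl group would offer no such conjugation. The forecaster concluded that the 2-thienyl member would have the lower barrier by a definite gap.

What follows is electronic energy at ωB97M-V/def2-TZVP on geometries from B3LYP-D3(BJ)/def2-SVP in the gas phase wherever nothing else is named, with each barrier counted from the separated molecules. The blind forecast that the 2-thienyl member would have the lower barrier does not hold: the barrier in electronic energy above the separated molecules at ωB97M-V/def2-TZVP//B3LYP-D3(BJ)/def2-SVP in the gas phase for the methoxymethyl member, 10.1 kcal/mol, is lower than that for the 2-thienyl member, 13.1 kcal/mol. On the size of the gap, the blind forecast of 2.0 kcal/mol for the gap by which the 2-thienyl member would lie below the other, both barriers taken in electronic energy above the separated molecules at ωB97M-V/def2-TZVP//B3LYP-D3(BJ)/def2-SVP in the gas phase, came out 5.0 kcal/mol too large. In the calculation, the barrier in electronic energy above the separated molecules at ωB97M-V/def2-TZVP//B3LYP-D3(BJ)/def2-SVP in the gas phase of the 2-thienyl member lies 3.0 kcal/mol above that of the methoxymethyl member.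

Now take the two transition states bond by bond. The group sits on C4, and the bond to ask about next is N1-C4. For that bond, N1-C4 at the transition state of the methoxymethyl member, 2.25 Å, is shorter than that bond at the transition state of the 2-thienyl member, 2.42 Å. Bond orders are Wiberg bond orders in the IAO basis, at B3LYP-D3(BJ)/def2-SVP. In these terms, N1-C4 stands at 26% of its change in bond order at the transition state of the methoxymethyl member, and N1-C4 stands at 21% of its change in bond order at the transition state of the 2-thienyl member.

The other new bond, N2-C3, reaches C3, the carbon next to the changed position. Across the pair, N2-C3 at the transition state of the 2-thienyl member, 1.99 Å, is shorter than that bond at the transition state of the methoxymethyl member, 2.07 Å. For its bond order, the share of its change in bond order that N2-C3 has made at the transition state of the methoxymethyl member, 33%, and that at the transition state of the 2-thienyl member, 36%, are about the same. Now lay the two distances of each member beside each other. Taken member by member, N1-C4 at the transition state of the 2-thienyl member, 2.42 Å, is longer than N2-C3, 1.99 Å, and N1-C4 at the transition state of the methoxymethyl member, 2.25 Å, is longer than N2-C3, 2.07 Å. For the position on the path, the transition state is early in both members.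

Where does each step end? The products are the rings `CN1C=C(c2cccs2)N(C(=O)C(F)(F)F)N1C` and `COCC1=CN(C)N(C)N1C(=O)C(F)(F)F`. At that end of the path, the reaction energy in electronic energy between the separate, relaxed molecules of the two sides at ωB97M-V/def2-TZVP//B3LYP-D3(BJ)/def2-SVP in the gas phase for the methoxymethyl member, -63.3 kcal/mol, is lower than that for the 2-thienyl member, -60.4 kcal/mol. One further pair of barriers belongs here: the barrier in electronic energy above the separated molecules at B3LYP-D3(BJ)/def2-SVP in the gas phase for the 2-thienyl member, 5.0 kcal/mol, is higher than that for the methoxymethyl member, 3.5 kcal/mol.

And the N1-C4 distance at the transition state: how does it go along with the barrier?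

In this pair the lower barrier in electronic energy above the separated molecules at ωB97M-V/def2-TZVP//B3LYP-D3(BJ)/def2-SVP in the gas phase goes with the shorter N1-C4 distance at the transition state.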